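One bond has to be made in `C[C:5]#[N+:9][CH-:1]/[C:2](C1OCCO1)=[N:6]/C>>C[c:5]1[n:9][cH:1][c:2](C2OCCO2)[n:6]1C`: C5-N6 forms, and no bond is drawn as breaking. In the drawn product, C5-N9 drops to a double bond, C1-C2 rises to a double bond and C2-N6 drops to a single bond.

As drawn, from left to right, this step is a ring closure of a C-imidoyl nitrile ylide to an imidazole.

What sits on the reacting atoms? C5 carries a methyl group and N6 carries another. C2 bears the dioxolane ring and C1 a single hydrogen. The formal charges stand on N9, positive, and on C1, negative. C5, N9, C1, C2 and N6 make up the new ring, and the link between C5 and N6 closes it.

How far apart are the two ring ends at the saddle point? The optimised structure has C5-N6 at 2.66 Å at the transition state, to be set beside C5-N6 at 1.38 Å at the product end of the path.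

How far has the new bond come at this point? By bond order is meant the Wiberg bond order in the IAO basis, by charge the IAO charge, at B3LYP-D3(BJ)/def2-SVP. The calculation has C5-N6 with a bond order of 0.17 at the transition state, and C5-N6 has covered 7% of the way to its product bond order. The saddle point is early.

What of the other ring bonds? The transition state has C5-N9 with a bond order of 2.11 at the transition state, C1-C2 with a bond order of 1.16 and C2-N6 with a bond order of 1.71.

Does charge shift at the two ring ends on the way there? The computed values are C5 with a charge of 0.03 e at the reactant end of the path and C5 with a charge of 0.09 e at the transition state. Beside them stand N6 with a charge of -0.32 e at the reactant end of the path and N6 with a charge of -0.33 e at the transition state.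

How high is the climb to this saddle point? The level is ωB97M-V/def2-TZVP//B3LYP-D3(BJ)/def2-SVP in the gas phase and the energies are given in electronic energy, unless something else is named; a barrier is counted from the reactant at its lowest located minimum. The calculation gives a 0.7 kcal/mol barrier in electronic energy above the reactant at its lowest located minimum at ωB97M-V/def2-TZVP//B3LYP-D3(BJ)/def2-SVP in the gas phase.

Where does the step end? Computed for the whole step is a -70.6 kcal/mol reaction energy in electronic energy between the separate, relaxed molecules of the two sides at ωB97M-V/def2-TZVP//B3LYP-D3(BJ)/def2-SVP in the gas phase.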